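`C[C:3](C)=[O+:8][O-:9].COC(C[OH:6])OC`

Two methyl groups sit on C3 and a methylene group sits on O6 in the step drawn as `C[C:3](C)=[O+:8][O-:9].COC(C[OH:6])OC>>COC(C[O:6][C:3](C)(C)[O:8][OH:9])OC`. As drawn, from left to right, this step is an addition of the O-H bond of a single water or alcohol molecule across a carbonyl oxide, computed in the gas phase. The left side holds two molecules. In the carbonyl oxide `C[C:3](C)=[O+:8][O-:9]`, C3 is doubly bonded to O8, O8 is singly bonded to O9, and the formal charges are plus on O8 and minus on O9. The alcohol `COC(C[OH:6])OC` has a two-carbon chain: O6 carries H6 at one end, and the carbon at the other end bears two methoxy groups and one hydrogen. The right side holds one molecule, the hydroperoxide `COC(C[O:6][C:3](C)(C)[O:8][OH:9])OC`. Two bonds are new there: C3-O6, which joins the two molecules, and O9-H6, which completes a hydroperoxide group. One bond is gone, O6-H6. C3-O8 drops to a single bond, and neither O8 nor O9 carries a formal charge on this side. C3 bears two oxygens, O6 and O8, beside its two methyl carbons. O6 stands between C3 and the methylene carbon, and O8 stands between C3 and O9. A reaction energy is the difference between the separate, relaxed molecules of the two sides; electronic energies in the gas phase are used throughout; both levels are run on one set of geometries, from B3LYP-D3(BJ)/def2-SVP. For this step the calculation gives a reaction energy of -40.7 kcal/mol at B3LYP/def2-SVP and of -46.1 kcal/mol at B3LYP-D3(BJ)/def2-SVP: a shift of -5.4 kcal/mol. Among the 95 steps counted for this class, the median shift is -4.5 kcal/mol and eight of ten fall between -6.9 kcal/mol and -2.8 kcal/mol; this step is among those counted and lies inside that span. Given a further step of the class, its reaction energy at B3LYP/def2-SVP less 4.5 kcal/mol stands for the one at B3LYP-D3(BJ)/def2-SVP, give or take 2.4 kcal/mol, that span's farthest reach from its median; it is the shift's spread that the margin measures: how near either level comes to the true value is another matter. This step by the rule: -40.7 kcal/mol less 4.5 kcal/mol comes to -45.2 kcal/mol; the value computed at B3LYP-D3(BJ)/def2-SVP is -46.1 kcal/mol, 0.9 kcal/mol away, inside the margin.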